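`c1coc([CH:7]=[CH2:8])c1.C[C:6](=[O:9])[O:3][OH:10]`

Notes to self, reading the drawing before anything else. C7 is the alkene carbon that carries the furan ring, attached at the ring carbon next to the ring oxygen, and it has one hydrogen; C8, the other alkene carbon, is a methylene end. In the peracid, O10 carries H10 and is bonded to O3, and O3 sits on C6, the carbonyl carbon, which also bears a methyl group and O9 as its carbonyl oxygen. The reaction as drawn: `c1coc([CH:7]=[CH2:8])c1.C[C:6](=[O:9])[O:3][OH:10]>>c1coc([C@@H:7]2[CH2:8][O:10]2)c1.C[C:6]([OH:9])=[O:3]`. As drawn, from left to right, this step is an epoxidation of an alkene by a peracid (the Prilezhaev reaction). On the left stand the vinylfuran `[CH2:8]=[CH:7]c1ccco1` and peracetic acid `C[C:6](=[O:9])[O:3][OH:10]`; on the right stand the epoxide `c1coc([C@@H:7]2[CH2:8][O:10]2)c1` and acetic acid `C[C:6](=[O:3])[OH:9]`. O10 passes from O3 to the alkene: C7-O10 and C8-O10 are new, and O10-O3 is gone. The epoxide ring has three atoms. On the product side, C7 bears its hydrogen, the furan ring, C8 and O10, and is drawn as a stereocentre. C8-C7 drops to a single bond. H10 passes from O10 to O9: O10-H10 is gone and H10-O9 is new. On the acid side, C6-O9 drops to a single bond and O3-C6 rises to a double bond. The two levels differ in how the energy is computed, not in the structures: the geometries are those of B3LYP-D3(BJ)/def2-SVP; reaction energies are differences between the separate, relaxed molecules of the two sides; the comparison is of electronic energies in the gas phase. From B3LYP-D3(BJ)/def2-SVP to ωB97M-V/def2-TZVP this step's reaction energy goes from -42.2 kcal/mol to -45.5 kcal/mol; that is a shift of -3.3 kcal/mol. Over 503 counted steps of this class, the same change of level shifts the reaction energy by -2.0 kcal/mol in the median, by -2.8 kcal/mol to -1.4 kcal/mol in eight of ten; this step, one of those counted, lies under that span. With a further step of this class in hand, the reaction energy at ωB97M-V/def2-TZVP is estimated as the one at B3LYP-D3(BJ)/def2-SVP less 2.0 kcal/mol, give or take 0.8 kcal/mol, as far as that span reaches from the median; the margin is on the shift between the two levels alone, not on how accurate either level is. Applied to this step, the rule turns -42.2 kcal/mol into -44.2 kcal/mol (less 2.0 kcal/mol); the calculation at ωB97M-V/def2-TZVP has -45.5 kcal/mol, a gap of 1.3 kcal/mol, outside the margin.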